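How far along its path does the saddle point of this step lie, and where does that place the step among the steps of its class?

At the reactant end of the path, before any bond has started to change, two separate molecules stand side by side. The reaction as drawn is `O=C(C(F)(F)F)[C:1]#[N+:8][S-:3].COC(=O)[C:9]#[C:7]C(F)(F)F>>COC(=O)[c:9]1[c:1](C(=O)C(F)(F)F)[n:8][s:3][c:7]1C(F)(F)F`. The step drawn here, read from left to right, is a 1,3-dipolar cycloaddition of a nitrile sulfide to an alkyne.

The nitrile sulfide is an open chain of three reacting atoms: C1, N8 and S3. C1 is joined to N8 by a triple bond as drawn, and N8 is joined to S3. N8 carries the formal positive charge and S3 the formal negative charge. Neither N8 nor S3 bears a further group. C1 bears a trifluoroacetyl group: the carbonyl carbon stands directly on C1, and a trifluoromethyl group stands on that carbonyl carbon.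

The alkyne has two reacting atoms, C9 and C7, joined by a triple bond. C9 bears a methyl ester group through the ester's carbonyl carbon. C7 bears a trifluoromethyl group. Neither alkyne carbon carries a hydrogen.

Two bonds form in this step. C1-C9 forms between the substituted carbon of the nitrile sulfide and the ester-bearing carbon of the alkyne. S3-C7 forms between the sulfur and the alkyne carbon that bears the trifluoromethyl group. No bond breaks. Two existing bonds change their order: C1-N8 is drawn triple in the nitrile sulfide and as a ring bond in the product, and C9-C7 is drawn triple in the alkyne and as a ring bond in the product.

The product holds one five-membered ring. That ring runs from C9 through C1, N8 and S3 to C7, and C7 is bonded back to C9. Around the ring, C9 keeps the methyl ester group, C1 keeps the trifluoroacetyl group and C7 keeps the trifluoromethyl group, while N8 and S3 carry no substituent. The two carbonyl-bearing groups stand on the neighbouring ring atoms C9 and C1, and the trifluoromethyl group stands on C7, the ring neighbour of S3. The drawn product has no formal charges.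

At B3LYP-D3(BJ)/def2-SVP in the gas phase: electronic energies, counted from the complex of the two partners; a bond's progress is the share made of its change in Wiberg bond order between the path's two ends. 10.0 kcal/mol is the barrier, -78.1 kcal/mol the reaction energy. The saddle point has C1-C9 at 2.41 Å (bond order 0.18) and S3-C7 at 2.72 Å (bond order 0.20). The 205 steps of its class, computed alike, have a median of 18% for how far the two forming bonds have come at the saddle point, and eight of ten lie between 16% and 20%; here it is 16% on the mean: this step lies at the lower edge of that span, within a point of its end. Halved at the median of their reaction energies, -75.4 kcal/mol, these steps show a median of 17% at the saddle points of the more downhill half and of 19% in the other half: in this class the bonds have come less far at the saddle points of the more downhill steps; this step is of the more downhill half. Its class beside two others computed alike, in the order of their median reaction energies; each gives that median and the median of how far the bonds have come at the saddle points: this step's class, 205 steps: -75.4 kcal/mol, 18%; a 1,3-dipolar cycloaddition of an azimine to an alkene, 45 steps: -26.9 kcal/mol, 39%; a loss of dihydrogen from a five-membered ring (a 1,4-elimination across the ring), 128 steps: +10.1 kcal/mol, 47%. A next step of this step's class has 2 points to allow for around the class's median: eight of ten or more of its steps keep within that; less far the more downhill that next step is. With the geometries unchanged, a better level, ωB97M-V/def2-TZVP, gives this step a reaction energy of -92.0 kcal/mol. At ωB97M-V/def2-TZVP the median reaction energy for this step's class would be about -83 kcal/mol in place of -75.4 kcal/mol.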